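Notes to self on one step, for later use: `Clc1ccc([C:3]#[N+:5][S-:6])cc1.C[C:7]#[C:9]C(F)(F)F>>C[c:7]1[c:3](-c2ccc(Cl)cc2)[n:5][s:6][c:9]1C(F)(F)F`.

The forecaster reasoned that the ring in the product would make this step strongly downhill. It reasoned that such a release of energy would put the transition state early, with both new bonds still long.

As drawn, from left to right, this step is a 1,3-dipolar cycloaddition of a nitrile sulfide to an alkyne. Partner A is `[S-:6][N+:5]#[C:3]c1ccc(Cl)cc1`, which bears C3, N5 and S6, and partner B is `C[C:7]#[C:9]C(F)(F)F`, which bears C7 and C9.

Reading the drawing: the aryl group with its chlorine stands on C3, the methyl group on C7 and the trifluoromethyl group on C9. C3 and N5 are joined by a triple bond in partner A, and C7 and C9 share the triple bond of partner B. Two bonds form, C3-C7 and S6-C9. The product holds a five-membered ring.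

Next, the two distances. The forecaster argued that C3 would be the compact end of partner A, and mistook it for the nucleophilic end, which in a nitrile sulfide is the sulfur. It reasoned that the methyl group on C7 would enrich that carbon slightly (probably a mistake, as a methyl group tends to enrich the far carbon, C9), and that C3-C7 should be the shorter bond at the transition state. The forecaster reasoned that S6 would be large and polarizable, and that the trifluoromethyl group should make C9 its natural partner. It reasoned that the large radius of sulfur would keep S6-C9 the longer of the two.

Then the height of the barrier. The forecaster judged partner A to be a reactive dipole with a high-lying frontier orbital. It reasoned that an electron-poor partner B would narrow the frontier gap. It expected the cost to come only from bending partner A and distorting partner B.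

Now the saddle point itself, which has a single imaginary frequency of 334i cm-1. Along the path the bonds change in one stage.

Start with the carbon end. The optimised structure has a C3-C7 distance of 2.40 Å at the transition state. The forecast of 2.20 Å for C3-C7 was 0.20 Å too short.

On the sulfur side the calculation has an S6-C9 distance of 2.60 Å. The forecast of 2.60 Å for S6-C9 was exactly right, which counts as a hit.

The finished ring has a C3-C7 distance of 1.45 Å at the product end of the path and an S6-C9 distance of 1.73 Å.

Now the motion across the saddle point. C3-C7 makes up 77% of the stretching of the two forming bonds in the imaginary mode, and S6-C9 makes up 23% of the stretching of the two forming bonds in the imaginary mode.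

A convention for what comes next: charges are IAO charges and bond orders are Wiberg bond orders in the IAO basis, at B3LYP-D3(BJ)/def2-SVP. The new bonds carry a bond order of 0.20 for C3-C7 at the transition state and a bond order of 0.24 for S6-C9. The multiple bonds of the two partners stand at a bond order of 2.18 for C3-N5 and a bond order of 2.52 for C7-C9. C3-C7 stands at 16% of its change in bond order, and S6-C9 stands at 21% of its change in bond order. On average the two forming bonds stand at 19% of their change in bond order, with a synchronicity of 0.89 at the transition state. At the transition state, S6-C9 and C3-C7 are about equally far along. The blind forecast that the transition state would be early holds: the transition state is early.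

Charge moves between the partners as well: partner A has given up 0.12 e of charge at the transition state, and partner B has taken up 0.12 e of charge at the transition state.

The frontier orbitals come next, with the HOMO of partner A at -5.8 eV at B3LYP-D3(BJ)/def2-SVP and the LUMO of partner A at -2.1 eV at B3LYP-D3(BJ)/def2-SVP. Partner B has the HOMO of partner B at -8.2 eV at B3LYP-D3(BJ)/def2-SVP and the LUMO of partner B at 0.1 eV at B3LYP-D3(BJ)/def2-SVP. The gap from the HOMO of partner A to the LUMO of partner B at B3LYP-D3(BJ)/def2-SVP, 5.9 eV, and the gap from the HOMO of partner B to the LUMO of partner A at B3LYP-D3(BJ)/def2-SVP, 6.1 eV, are about the same.

Now the energies. What follows is electronic energy with zero-point energy at B3LYP-D3(BJ)/def2-TZVP on geometries from B3LYP-D3(BJ)/def2-SVP in the gas phase wherever nothing else is named, with each barrier counted from the separated molecules. Across the whole step the calculation has a reaction energy of -71.2 kcal/mol in electronic energy with zero-point energy between the separate, relaxed molecules of the two sides at B3LYP-D3(BJ)/def2-TZVP//B3LYP-D3(BJ)/def2-SVP in the gas phase.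

The climb to the saddle point remains. The barrier in electronic energy with zero-point energy above the separated molecules in the gas phase, always with the saddle point and the minima on both sides as optimised at B3LYP-D3(BJ)/def2-SVP, comes to 8.4 kcal/mol at B3LYP-D3(BJ)/def2-SVP, 17.9 kcal/mol at B3LYP/6-31G(d), 8.7 kcal/mol at B3LYP-D3(BJ)/6-31G(d), 14.6 kcal/mol at ωB97X-D/def2-TZVP and 10.9 kcal/mol at B3LYP-D3(BJ)/def2-TZVP. The blind forecast of 16.0 kcal/mol for the barrier in electronic energy with zero-point energy above the separated molecules at B3LYP-D3(BJ)/def2-TZVP//B3LYP-D3(BJ)/def2-SVP in the gas phase was 5.1 kcal/mol too high. B3LYP-D3(BJ)/def2-TZVP puts this step's reaction energy too high: on the same geometries ωB97M-V/def2-TZVP gives -82.0 kcal/mol with zero-point energy. For steps much like this one ωB97M-V/def2-TZVP puts the barrier about 3 kcal/mol lower than ωB97X-D/def2-TZVP does.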